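`CC(=O)[C:4]([CH:7]=[CH2:9])=[CH2:3].C/[N:8]=[CH:1]/C1CC1`

The ring in which the bonds change has six atoms, C3, C4, C7, C9, N8 and C1, and the reaction as drawn shows how they come together: `CC(=O)[C:4]([CH:7]=[CH2:9])=[CH2:3].C/[N:8]=[CH:1]/C1CC1>>CC(=O)[C:4]1=[CH:7][CH2:9][N:8](C)[C@H:1](C2CC2)[CH2:3]1`. As drawn, from left to right, this step is a hetero-Diels-Alder reaction of a diene with a heterodienophile.

Which bonds are made? C3, a methylene end of the diene, meets C1, the carbon that bears the cyclopropyl group. C9, the other methylene end, meets N8, the nitrogen that bears the methyl group. Two bonds form, C3-C1 and C9-N8. In the drawn product, C4-C7 rises to a double bond, while C3-C4, C7-C9 and C1-N8 each drop to a single bond. The saddle point has the endo shape, with the cyclopropyl group as the reference group.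

How high is that saddle point? From where is its height counted? What do other methods and a continuum of solvent make of it? Where does the step end?

Take the height first. The level is ωB97M-V/def2-TZVP//B3LYP-D3(BJ)/def2-SVP in the gas phase, the energies are given in electronic energy and a barrier is counted from the separated molecules, unless something else is named. The calculation finds a barrier of 21.8 kcal/mol at ωB97M-V/def2-TZVP//B3LYP-D3(BJ)/def2-SVP in the gas phase, in electronic energy, above the separated molecules.

What happens to the count when the two partners start as a complex? That complex is a minimum of its own at the reactant end of the path. Starting there, the climb comes out as a barrier of 27.1 kcal/mol at ωB97M-V/def2-TZVP//B3LYP-D3(BJ)/def2-SVP in the gas phase, in electronic energy, above the complex of the two partners.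

How far apart do the two zeros lie for the method of the geometries? Counted from the complex of the two partners the barrier in electronic energy at B3LYP-D3(BJ)/def2-SVP in the gas phase is 5.9 kcal/mol higher than counted from the separated molecules. The depth of the complex is no sharp number here: in a double-zeta basis close partners borrow each other's basis functions, and that lowers both the complex and the transition state by a few kcal/mol against the separated molecules.

What do other methods make of the same structures? With the saddle point and the minima on both sides kept as optimised at B3LYP-D3(BJ)/def2-SVP, the barrier in electronic energy above the separated molecules in the gas phase comes to 15.9 kcal/mol at B3LYP-D3(BJ)/def2-SVP, 15.9 kcal/mol at B3LYP-D3(BJ)/6-31G(d), 19.8 kcal/mol at B3LYP-D3(BJ)/def2-TZVP, 19.2 kcal/mol at ωB97X-D/def2-SVP and 21.8 kcal/mol at ωB97M-V/def2-TZVP.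

How far does each stand from the method of the geometries? Staying with its functional, set against B3LYP-D3(BJ)/def2-SVP, B3LYP-D3(BJ)/6-31G(d)//B3LYP-D3(BJ)/def2-SVP moves the barrier, counted from the separated molecules, by 0.0 kcal/mol: the two values count as about the same; both barriers are in electronic energy in the gas phase. With another basis set and that functional, set against B3LYP-D3(BJ)/def2-SVP, B3LYP-D3(BJ)/def2-TZVP//B3LYP-D3(BJ)/def2-SVP raises the barrier, counted from the separated molecules, by 3.9 kcal/mol; both barriers are in electronic energy in the gas phase. A change of functional on the same basis set comes next: set against B3LYP-D3(BJ)/def2-SVP, ωB97X-D/def2-SVP//B3LYP-D3(BJ)/def2-SVP raises the barrier, counted from the separated molecules, by 3.3 kcal/mol; both barriers are in electronic energy in the gas phase.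

What does a continuum of solvent do to the count? For acetonitrile, the barrier, counted from the separated molecules, rises by 1.1 kcal/mol on the way from the gas phase into a conductor-like polarizable continuum model of acetonitrile, at B3LYP-D3(BJ)/def2-SVP, in electronic energy. With the second model of that solvent, the barrier, counted from the separated molecules, moves by 0.9 kcal/mol on the way from the gas phase into the SMD (solvation model based on density) continuum model of acetonitrile, at B3LYP-D3(BJ)/def2-SVP, in electronic energy: the two values count as about the same. Toluene comes next: the barrier, counted from the separated molecules, moves by 0.6 kcal/mol on the way from the gas phase into a conductor-like polarizable continuum model of toluene, at B3LYP-D3(BJ)/def2-SVP, in electronic energy: the two values count as about the same. In its second model, the barrier, counted from the separated molecules, moves by 0.7 kcal/mol on the way from the gas phase into the SMD (solvation model based on density) continuum model of toluene, at B3LYP-D3(BJ)/def2-SVP, in electronic energy: the two values count as about the same.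

Where does the step lead, once C3-C1 and C9-N8 have formed? The step shows a -27.4 kcal/mol reaction energy at B3LYP-D3(BJ)/def2-SVP in the gas phase, in electronic energy, between the minima at the two ends of the path. The path closes on a -27.7 kcal/mol reaction energy at ωB97M-V/def2-TZVP//B3LYP-D3(BJ)/def2-SVP in the gas phase, in electronic energy, between the minima at the two ends of the path.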